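Let us put on the board what the forecaster could see, and what not. It had the two drawn structures, the list of bonds that change, and the method; it had none of the calculated energies or geometries. The reactant is `C1C[CH:2]([O-:5])[CH2:6]C[C:3]1=[NH2+:7]`, a six-membered ring with a negatively charged oxygen O5 on C2 and, across the ring, a positively charged nitrogen N7 doubly bonded to C3. The product is `C(C[CH:2]=[O:5])[C:3]1([NH2:7])C[CH2:6]1`, a three-membered ring that carries the amino group on C3 and a side chain ending in an aldehyde at C2. Reading one drawing against the other, C6-C2 breaks and C3-C6 forms. In the drawings C2-O5 rises to a double bond and C3-N7 drops to a single bond, and both formal charges are gone on the product side.

Now the reasoning from the structures alone. The forecaster reasoned that O5 would push electron density into C2 and so loosen the bond from C2 to the methylene C6. It pictured C6 as a carbanion-like end that would swing across to the iminium carbon C3. The forecaster argued that an alkoxide and an iminium ion without any surrounding medium should be an extreme pair, and that quenching both charges should release a great deal of energy. The price of building the small ring was thought to be minor beside that gain. From so much energy released, the forecaster inferred that the transition state should lie early and look like the reactant. The breaking bond was expected to be only somewhat stretched, and the new bond was expected to be still long. The barrier should then be low, in the forecaster's view a matter of bringing C6 within reach of C3 while O5 begins to expel it.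

We turn to the saddle point itself, geometry before energy. It carries a single imaginary frequency of 349i cm-1. We start with the bond from the methylene carbon to C2, which begins with a C6-C2 distance of 1.57 Å at the reactant end of the path. The optimised saddle point has a C6-C2 distance of 1.92 Å at the transition state. On this length, the forecast of 1.80 Å for C6-C2 is 0.12 Å shorter than the calculated value and counts as a hit. Next we look at the bond that closes the small ring, where the calculation finds a C3-C6 distance of 2.18 Å, on the way to a C3-C6 distance of 1.52 Å at the product end of the path. The blind forecast of 2.10 Å for C3-C6 at the transition state is 0.08 Å shorter than the calculated value and counts as a hit.

How far have the bonds come in electronic terms? A word on conventions at this point: charges are IAO charges and bond orders are Wiberg bond orders in the IAO basis, at B3LYP-D3(BJ)/def2-SVP. In these terms C6-C2 has made 37% of its change in bond order at the transition state, and C3-C6 has made 21% of its change in bond order. We also note that the two forming and breaking bonds have made 29% of their change in bond order on average. The two flanking bonds show a bond order of 1.50 for C2-O5 and a bond order of 1.44 for C3-N7. As to where the saddle point lies on the path, the blind forecast that the transition state would be early holds: the transition state is early.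

That leaves the energies, and for these energies are given in electronic energy at ωB97M-V/def2-TZVP//B3LYP-D3(BJ)/def2-SVP in the gas phase, unless something else is named, and a barrier is counted from the minimum at the reactant end of the path. From one minimum to the other we have a reaction energy in electronic energy between the minima at the two ends of the path at ωB97M-V/def2-TZVP//B3LYP-D3(BJ)/def2-SVP in the gas phase that comes to -41.8 kcal/mol. For the climb out of the reactant minimum the computation yields a barrier in electronic energy above the minimum at the reactant end of the path at ωB97M-V/def2-TZVP//B3LYP-D3(BJ)/def2-SVP in the gas phase that comes to 8.6 kcal/mol. Concerning that height, the blind forecast of 10.0 kcal/mol for the barrier in electronic energy above the minimum at the reactant end of the path at ωB97M-V/def2-TZVP//B3LYP-D3(BJ)/def2-SVP in the gas phase lies 1.4 kcal/mol over the calculated value and counts as a hit.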